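`COC(=O)C[N+:7](=[CH2:8])[O-:1].FC(F)(F)C[C:6]#[CH:3]>>COC(=O)C[N:7]1[CH2:8][C:6](CC(F)(F)F)=[CH:3][O:1]1`

`C1CC1[N+:7](=[CH2:8])[O-:1].FC(F)(F)C[C:6]#[CH:3]>>FC(F)(F)C[C:6]1=[CH:3][O:1][N:7](C2CC2)[CH2:8]1`

One class holds both reactions shown: taken from left to right as drawn, either one is a 1,3-dipolar cycloaddition of a nitrone to an alkyne.

Same in both members: the alkyne on the left-hand side, a terminal one with C6 triple-bonded to C3 and a methylene carrying a trifluoromethyl group on C6. Same too is the nitrone core beside it: N7 double-bonded to the methylene carbon C8 and single-bonded to O1, with a positive formal charge on N7 and a negative one on O1. Each left-hand side is two separate molecules. Each right-hand side is one neutral molecule built on a ring of five atoms, running N7, C8, C6, C3, O1 and back to N7.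

New on the right-hand side, for both members alike: two bonds, C8-C6 and O1-C3. C8-N7 drops to a single bond, and C6-C3 is drawn double where it was triple. No pair of atoms bonded on the left stands unbonded on the right, and both formal charges are gone.

The one changed group is the group on N7. In the (methoxycarbonyl)methyl member it is a methylene bearing a methyl ester; in the cyclopropyl member it is a three-membered carbon ring joined through one of its carbons. On the left-hand side it sits on N7 itself, one end of the C8-N7 bond. On the right-hand side N7 is a ring atom, and the new bonds start one atom along, at C8 and O1.

For both members the reaction energy is taken between the separate, relaxed molecules of the two sides, right-hand side less left-hand side; the structures of reactants and products were optimised once, at B3LYP-D3(BJ)/def2-SVP, and both levels use them; lower means further towards the negative; at 1.0 kcal/mol or less apart, two reaction energies are too close to call; the four reaction energies are electronic energies, computed for the gas phase.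

The (methoxycarbonyl)methyl member has a reaction energy of -56.3 kcal/mol at B3LYP-D3(BJ)/def2-SVP, the cyclopropyl member one of -51.7 kcal/mol: a difference of 4.6 kcal/mol, and the (methoxycarbonyl)methyl member lies lower.

For the reaction energy at ωB97M-V/def2-TZVP the calculation returns -54.3 kcal/mol for the (methoxycarbonyl)methyl member and -51.9 kcal/mol for the cyclopropyl member: a difference of 2.4 kcal/mol, and the (methoxycarbonyl)methyl member lies lower.

The difference, the cyclopropyl member's reaction energy less the (methoxycarbonyl)methyl member's, is itself a reaction energy: that of a formal exchange, the cyclopropyl member's reaction run forwards and the (methoxycarbonyl)methyl member's run backwards.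

As the level changes, the (methoxycarbonyl)methyl member's reaction energy shifts by +2.0 kcal/mol, the cyclopropyl member's by -0.2 kcal/mol; the difference between the two changes by 2.2 kcal/mol, from +4.6 kcal/mol to +2.4 kcal/mol.

For this class the count runs over 474 pairs, which draw on 451 reactions: one reaction energy shifts by 1.0 kcal/mol and a pair's difference by 0.7 kcal/mol (median sizes); in eight pairs out of ten the difference changes by 1.9 kcal/mol at most; for the 310 pairs that can be ranked at B3LYP-D3(BJ)/def2-SVP, the ranking at ωB97M-V/def2-TZVP is the same in 280, reversed in 1 and too close to call in 29; this pair was itself counted for the class.

On a further pair from this class, carry the difference at B3LYP-D3(BJ)/def2-SVP over unchanged; eight times out of ten the difference at ωB97M-V/def2-TZVP lies within 1.9 kcal/mol of that; of the 310 ranked pairs the ranking survives in 280; for a single reaction energy the median shift is 1.0 kcal/mol: above a difference's 0.7 kcal/mol, yet under twice that; the 1.9 kcal/mol reflects how the differences scatter, not how accurate either level is.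

Carried over unchanged, this pair's difference would be off by 2.2 kcal/mol, outside the 1.9 kcal/mol allowed; and the (methoxycarbonyl)methyl member keeps the lower reaction energy from B3LYP-D3(BJ)/def2-SVP to ωB97M-V/def2-TZVP.

How often such an estimate holds was counted on some computed cases of the class; for further cases it may hold less often.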